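The isopropyl member is `COC(=O)[N-:4][N+:7](C)=[CH2:3].CC(C)[C:2]#[CH:6]>>COC(=O)[N:4]1[N:7](C)[CH2:3][C:2](C(C)C)=[CH:6]1`, and the 2-pyridyl member is `COC(=O)[N-:4][N+:7](C)=[CH2:3].c1ccc([C:2]#[CH:6])nc1>>COC(=O)[N:4]1[N:7](C)[CH2:3][C:2](c2ccccn2)=[CH:6]1`. One class holds both reactions shown: taken from left to right as drawn, either one is a 1,3-dipolar cycloaddition of an azomethine imine to an alkyne.

The isopropyl member and the 2-pyridyl member start from one and the same azomethine imine: the methylene carbon C3 is double-bonded to N7, which carries a methyl group and a formal positive charge, and N7 is bonded to N4, which carries a methoxycarbonyl group and a formal negative charge. The second molecule on each left-hand side is a terminal alkyne with the triple bond C2-C6, and C6 bears the hydrogen atom. Each right-hand side is one neutral molecule with a five-membered ring. That ring is made up of N4, N7, C3, C2 and C6. Two new bonds stand on the right-hand side of both reactions, C3-C2 and N4-C6. C3-N7 drops to a single bond, C2-C6 drops to a double bond, and the formal charges on N4 and N7 are gone. The one group that is changed is the substituent on C2: an isopropyl group, bonded through its central carbon, in the isopropyl member, and a 2-pyridyl group, bonded through the ring carbon next to the pyridine nitrogen, in the 2-pyridyl member. On both sides this group stands directly on C2, an atom whose bonds change, and the pyridine nitrogen stands two bonds from C2.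

The same structures, those optimised in the gas phase, are used in both media; a difference of 1.0 kcal/mol or less is too close to call; above that, the lower reaction energy is the more negative or less positive one; a reaction energy is, for both members, the difference between the separate, relaxed molecules of the two sides, left-hand side subtracted from right-hand side; neither the kind of energy nor the level changes: each number is an electronic reaction energy at B3LYP-D3(BJ)/def2-SVP. In the gas phase the reaction energy of the isopropyl member is -67.9 kcal/mol and that of the 2-pyridyl member -69.9 kcal/mol, so that the 2-pyridyl member lies 2.0 kcal/mol lower. In a conductor-like polarizable continuum model of toluene, -64.7 kcal/mol is computed as the reaction energy of the isopropyl member, -66.6 kcal/mol as that of the 2-pyridyl member; the difference comes to 1.9 kcal/mol, and the lower value belongs to the 2-pyridyl member. The difference, the 2-pyridyl member's reaction energy less the isopropyl member's, is what a formal exchange would cost or give: the 2-pyridyl member's reaction forwards together with the isopropyl member's backwards. On going from the gas phase to the conductor-like model of toluene the reaction energy of the isopropyl member shifts by +3.2 kcal/mol, the one of the 2-pyridyl member by +3.3 kcal/mol; that takes the difference from -2.0 kcal/mol to -1.9 kcal/mol: a change of 0.1 kcal/mol. For this class the count runs over 263 pairs, which draw on 257 reactions: signs aside, the median is 3.1 kcal/mol for a reaction energy's shift and 0.3 kcal/mol for a difference's change, and 0.7 kcal/mol bounds the change in eight pairs out of ten; of 197 pairs with a lower member in the gas phase, that member is still the lower in the conductor-like model of toluene in 191, the other one in none, and the call is too close in 6; the pairs counted for the class include this pair. For one more pair from the class, carry the difference in the gas phase over unchanged; eight times out of ten the difference in the conductor-like model of toluene lies within 0.7 kcal/mol of that; the ranking is kept in 191 of 197 ranked pairs; one reaction energy alone shifts by 3.1 kcal/mol in the median, at least double the 0.3 kcal/mol of a difference; agreement between the two settings is counted; the accuracy of the continuum model is a separate matter. This pair's own difference changes by 0.1 kcal/mol between the two settings, within the rule's 0.7 kcal/mol; the ranking is the same both times: the 2-pyridyl member lies lower in the gas phase and in the conductor-like model of toluene.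

How often such an estimate holds was counted on some computed cases of the class; for further cases it may hold less often.

On the same geometries the more reliable ωB97M-V/def2-TZVP gives gas-phase reaction energies of -66.3 kcal/mol for the isopropyl member and -66.9 kcal/mol for the 2-pyridyl member. By those values the two reaction energies are too close to rank. In toluene, by the same solvent shifts as above, they become -63.1 kcal/mol for the isopropyl member and -63.6 kcal/mol for the 2-pyridyl member, so there the two reaction energies are too close to rank.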